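What stands between these two molecules and a ring, and how high is it? Take the drawn reaction: `C[C:2]#[N+:8][N-:5]c1ccc(C#N)cc1.[CH2:1]=[O:9]>>C[C:2]1=[N:8][N:5](c2ccc(C#N)cc2)[CH2:1][O:9]1`. As drawn, from left to right, this step is a 1,3-dipolar cycloaddition of a nitrile imine to a carbonyl group. Partner A is `C[C:2]#[N+:8][N-:5]c1ccc(C#N)cc1`, which bears C2, N5 and N8, and partner B is `[CH2:1]=[O:9]`, which bears C1 and O9.

Start with what you can read off the drawing. Two bonds form, C2-O9 and N5-C1. The product holds a five-membered ring. Now look at partner A: N8 stands between C2 and N5, with a formal plus charge on N8 and a formal minus charge on N5. C2 carries a methyl group, and N5 carries a benzene ring bearing a cyano group. C2-N8 is drawn triple on the left and double on the right, and O9-C1 is drawn double on the left and single on the right. That leaves you with open questions. How long are the new bonds at the saddle point? How far have the drawn multiple bonds moved? Which partner hands over electrons, and what does each pay in distortion?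

Take the geometry. The optimised saddle point has C2-O9 at 2.14 Å and N5-C1 at 2.17 Å at the transition state. Compare the finished ring, which has C2-O9 at 1.37 Å at the product end of the path and N5-C1 at 1.46 Å.

To say how far the bonds have come, you need a yardstick: by bond order is meant the Wiberg bond order in the IAO basis, by charge the IAO charge, at B3LYP-D3(BJ)/def2-SVP. The new bonds stand at C2-O9 with a bond order of 0.20 at the transition state and N5-C1 with a bond order of 0.30. The drawn multiple bonds stand at C2-N8 with a bond order of 2.22 and O9-C1 with a bond order of 1.65. As for progress, the two forming bonds have made 23% of their change in bond order on average. The saddle point is early, and the path runs in one stage.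

Now the energies. Unless something else is named, an energy here is an electronic energy at ωB97M-V/def2-TZVP on geometries from B3LYP-D3(BJ)/def2-SVP in the gas phase and a barrier is counted from the complex of the two partners. Which partner gives electrons? Compare the orbitals: the gap from the HOMO of partner A to the LUMO of partner B at B3LYP-D3(BJ)/def2-SVP, 4.5 eV, is smaller than the gap from the HOMO of partner B to the LUMO of partner A at B3LYP-D3(BJ)/def2-SVP, 5.9 eV. In the calculation, partner A has given up 0.14 e of charge at the transition state, and partner B has taken up 0.14 e of charge at the transition state.

What does bending each partner cost? The electronic distortion energy of partner B at B3LYP-D3(BJ)/def2-SVP in the gas phase, 3.4 kcal/mol, is smaller than that of partner A, 13.5 kcal/mol. Against those costs stands an electronic interaction energy of -19.5 kcal/mol between the two distorted partners at the transition state at B3LYP-D3(BJ)/def2-SVP in the gas phase.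

Then the question you began with: how high is it? The step has to cross a 6.1 kcal/mol barrier above the complex of the two partners, in electronic energy at ωB97M-V/def2-TZVP//B3LYP-D3(BJ)/def2-SVP in the gas phase. And where does the step end? The ring closes with a -54.9 kcal/mol reaction energy between the minima at the two ends of the path, in electronic energy at ωB97M-V/def2-TZVP//B3LYP-D3(BJ)/def2-SVP in the gas phase.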